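At the reactant end of the path, before any bond has started to change, the two molecules are still separate, and the step as drawn is `C[C:8]#[N+:2][S-:9].COC(=O)[C:5]#[C:7]C(F)(F)F>>COC(=O)[c:5]1[s:9][n:2][c:8](C)[c:7]1C(F)(F)F`. As drawn, from left to right, this step is a 1,3-dipolar cycloaddition of a nitrile sulfide to an alkyne. The nitrile sulfide is `C[C:8]#[N+:2][S-:9]`. Its three-atom chain runs from C8 through N2 to S9. C8 carries a methyl group and is joined to N2 by a triple bond as drawn; N2 bears the formal positive charge. S9, the end of the chain, bears the formal negative charge and is joined to N2 by a single bond. The alkyne is `COC(=O)[C:5]#[C:7]C(F)(F)F`. Neither carbon of its triple bond carries hydrogen. C5 carries a methyl ester group, attached through the carbonyl carbon, and C7 carries a trifluoromethyl group. The atoms next to the reacting carbons are therefore the carbonyl carbon on C5, with its two oxygens, and the carbon on C7, with its three fluorines.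

The ends of the two molecules pair in one way as drawn: the sulfur end goes to the carbon with the ester group, and the carbon end goes to the carbon with the trifluoromethyl group. Two bonds form. C8-C7 is a new bond between the carbon with the methyl group and the carbon with the trifluoromethyl group, and S9-C5 is a new bond between sulfur and the carbon with the ester group. No bond breaks as drawn. C8-N2 and C7-C5 are both drawn triple in the reactants, and both remain in the product as bonds of its ring.

The product is `COC(=O)[c:5]1[s:9][n:2][c:8](C)[c:7]1C(F)(F)F`. It is an isothiazole, with a five-membered ring. Read round that ring, S9 is bonded to N2 and to C5, N2 to C8, C8 to C7, and C7 back to C5. The three groups stay on their carbons: the methyl group on C8, the trifluoromethyl group on C7 and the ester group on C5. No ring atom carries hydrogen.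

Counted from the complex of the two partners, the energies are electronic, at B3LYP-D3(BJ)/def2-SVP in the gas phase; how far a bond has come is measured by the share made of its change in Wiberg bond order from end to end of the path. 8.8 kcal/mol is the barrier, -77.9 kcal/mol the reaction energy. The saddle point has C8-C7 at 2.39 Å (bond order 0.20) and S9-C5 at 2.71 Å (bond order 0.21). The 205 steps of its class, computed alike, have a median of 18% for how far the two forming bonds have come at the saddle point, and eight of ten lie between 16% and 20%; here it is 17% on the mean: this step lies at the lower edge of that span, within a point of its end. Cut in two at their median reaction energy, -75.4 kcal/mol, these steps part so: the more downhill half has its saddle points at a median of 17%, the other half at 19%: in this class the bonds have come less far at the saddle points of the more downhill steps; this step is of the more downhill half. Three classes computed alike, in the order of their median reaction energies, each with that median and with the median of how far the bonds have come at its saddle points: this step's class, 205 steps: -75.4 kcal/mol, 18%; a rearrangement of an isocyanide to a nitrile, 195 steps: -19.3 kcal/mol, 61%; an electrocyclic ring opening of a cyclobutenone to a vinylketene, 632 steps: -1.5 kcal/mol, 59%. On a next step of this step's class allow for 2 points to either side of the class's median: eight of ten or more of its steps lie within that; less far the more downhill that next step is.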